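`COC(=O)CC[C@:6]1([Cl:2])[N:7]=[N:9]1`

Start with what sits on the reacting carbon, C6, in the reaction as drawn: `COC(=O)CC[C@:6]1([Cl:2])[N:7]=[N:9]1>>COC(=O)CC[C:6][Cl:2].[N:7]#[N:9]`. The step drawn here, read from left to right, is a loss of dinitrogen from a diazirine to a carbene.

The reactant, `COC(=O)CC[C:6]1([Cl:2])[N:7]=[N:9]1`, holds a three-membered ring of one carbon and two nitrogens. C6 has four bonds: one to the chlorine Cl2, one to a methylene group of the side chain, and one each to N7 and N9. N7 and N9 are joined to each other by a double bond, and each carries no hydrogen and no other group. The side chain runs from C6 through two methylene groups to a methyl ester group, which puts the carbonyl carbon three bonds away from C6. The methylene group next to C6 carries two hydrogens, and the ester group lies outside the bonds that change. No atom in the drawing carries a formal charge, on either side of the arrow.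

One molecule goes in and two come out. C6-N7 and C6-N9 break, and the ring is gone. N7-N9 rises to a triple bond, and this pair of atoms leaves as dinitrogen, `N#N`. The other product, `COC(=O)CC[C:6][Cl:2]`, has C6 with two neighbours, Cl2 and the side chain, and the drawing gives C6 no further substituent and no hydrogen.

Electronic energies in the gas phase, barriers from the reactant at its lowest located minimum; both levels on geometries from B3LYP-D3(BJ)/def2-SVP. 34.3 kcal/mol at B3LYP-D3(BJ)/def2-SVP, 29.7 kcal/mol at B3LYP-D3(BJ)/def2-TZVP: this step's barrier moves by -4.6 kcal/mol between the two. The 56 steps of its class computed alike show -4.4 kcal/mol in the median for that change, eight of ten between -5.3 kcal/mol and -3.3 kcal/mol: this step lies inside that span. In eight of ten or more of these steps the class's median, added to the barrier at B3LYP-D3(BJ)/def2-SVP, gave the barrier at B3LYP-D3(BJ)/def2-TZVP to within 1.1 kcal/mol: on a next step of the class computed alike allow for that much. For this step the sum is 29.9 kcal/mol and the barrier at B3LYP-D3(BJ)/def2-TZVP 29.7 kcal/mol: 0.2 kcal/mol apart, within the allowance; taken as it is, the barrier at B3LYP-D3(BJ)/def2-SVP misses that at B3LYP-D3(BJ)/def2-TZVP by 4.6 kcal/mol; this step is itself among the 56 steps counted.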